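Start with the groups on the reacting atoms, and read them off this drawing: `C[C:7](C)([N:8]=[O:6])[C:4](=O)O>>C[C:7](C)=[N+:8]([O-:6])[C:4](=O)O`.

A carbon-nitrogen bond forms, a carbon-carbon bond breaks, a carbon-nitrogen single bond becomes a double bond and a nitrogen-oxygen double bond becomes a single bond: this step and the other members of its class, steps that start from one molecule, taken from a public data set and computed anew, share this pattern of bonds. Membership goes by the changing bonds and by which of them share an atom, not by what else the molecule bears; the largest member has 8 non-hydrogen atoms.

What do you see on C7? Two methyl groups, the nitroso group through N8, and the carboxylic acid group through C4; C7 bears no hydrogen. And N8? In the reactant it has two neighbours, C7 by a single bond and O6 by a double bond, and O6 is bound to N8 alone. C4 is the carbon of the acid group: it bears a doubly bonded oxygen and a hydroxyl oxygen, and its one link to the rest of the molecule is C7-C4.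

Which bonds change? C7-C4 breaks and C4-N8 forms in the same step. N8-O6 drops to a single bond, and C7-N8 rises to a double bond. What does the ring at the saddle point contain? Three of the four labelled atoms form that ring, and the other labelled atom lies outside it. What is new in the product? N8 has three neighbours, C7, O6 and C4, and bears a formal positive charge, while O6 bears a formal negative charge.

Both barriers count from the minimum at the reactant end of the path, at B3LYP-D3(BJ)/def2-SVP in the gas phase, with geometries and harmonic frequencies of that level; in this class one molecule passes through the saddle point. To the electronic barrier is added the change in zero-point energy, the energy that a molecule's vibrations keep even at absolute zero. This step's barrier: 38.3 kcal/mol in electronic energy, 36.8 kcal/mol with zero-point energy; the correction is -1.5 kcal/mol. 31 of this class's steps give a median correction of -1.7 kcal/mol; their middle four fifths span -2.4 kcal/mol to -1.0 kcal/mol; the step told here lies inside that range. Taking 1.7 kcal/mol off the electronic barrier of each of these steps gave the one with zero-point energy to within 0.7 kcal/mol in at least four cases in five: the margin to keep. For this step the median correction gives 36.6 kcal/mol, the computed barrier 36.8 kcal/mol: a gap of 0.2 kcal/mol, inside the margin.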